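A: Here is the step: `C/[C:8]([CH-:5][N+:1]#[C:6]C1OCCO1)=[N:3]\C1CC1>>C[c:8]1[cH:5][n:1][c:6](C2OCCO2)[n:3]1C1CC1`. One bond has to be made, C6-N3, and the drawing breaks none.

B: What else changes between the two drawings?

A: C8-N3 drops to a single bond and C5-C8 rises to a double bond, while C6-N1, drawn triple on the left, ends up as a ring bond.

B: And the charges and the ring?

A: The left side carries a formal plus on N1 and a formal minus on C5; the right side carries neither. The chain of C6, N1, C5, C8 and N3 closes to a five-membered ring, with the methyl group on C8, the cyclopropyl group on N3 and the dioxolane ring on C6. As drawn, from left to right, this step is a ring closure of a C-imidoyl nitrile ylide to an imidazole.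

B: Where do the geometries come from?

A: The saddle point and the minima on both sides were optimised at B3LYP-D3(BJ)/def2-SVP, and each other level is a single point on those geometries.

B: Two things are open, then. How far does each other level shift the barrier from that reference, and how high does the barrier stand at each?

A: Take the shifts first, with one convention ahead of them: unless the sentence names something else, read every energy as electronic energy at B3LYP-D3(BJ)/def2-SVP in the gas phase and every barrier as measured from the reactant at its lowest located minimum.

B: What does M06-2X/6-311+G(d,p) do to the barrier?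

A: With B3LYP-D3(BJ)/def2-SVP as the reference, M06-2X/6-311+G(d,p)//B3LYP-D3(BJ)/def2-SVP gives a barrier, counted from the reactant at its lowest located minimum, that is 1.4 kcal/mol higher, in electronic energy in the gas phase.

B: And M06-2X/6-31G(d)?

A: With B3LYP-D3(BJ)/def2-SVP as the reference, M06-2X/6-31G(d)//B3LYP-D3(BJ)/def2-SVP gives a barrier, counted from the reactant at its lowest located minimum, that is 1.2 kcal/mol higher, in electronic energy in the gas phase.

B: Now ωB97X-D/def2-SVP?

A: With B3LYP-D3(BJ)/def2-SVP as the reference, ωB97X-D/def2-SVP//B3LYP-D3(BJ)/def2-SVP moves the barrier, counted from the reactant at its lowest located minimum, by no more than 0.3 kcal/mol, in electronic energy in the gas phase: the two values count as about the same.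

B: And ωB97X-D/def2-TZVP?

A: With B3LYP-D3(BJ)/def2-SVP as the reference, ωB97X-D/def2-TZVP//B3LYP-D3(BJ)/def2-SVP gives a barrier, counted from the reactant at its lowest located minimum, that is 1.5 kcal/mol higher, in electronic energy in the gas phase.

B: Those are differences. What are the barriers themselves, level by level?

A: The barrier in electronic energy above the reactant at its lowest located minimum in the gas phase, always with the saddle point and the minima on both sides as optimised at B3LYP-D3(BJ)/def2-SVP, comes to 4.4 kcal/mol at B3LYP-D3(BJ)/def2-SVP, 5.4 kcal/mol at B3LYP-D3(BJ)/def2-TZVP, 5.8 kcal/mol at M06-2X/6-311+G(d,p), 5.6 kcal/mol at M06-2X/6-31G(d), 4.7 kcal/mol at ωB97X-D/def2-SVP and 5.9 kcal/mol at ωB97X-D/def2-TZVP.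

B: Now the reaction energies. What separates `C/C([CH-][N+]#CC1OCCO1)=N\C1CC1` from `Cc1cnc(C2OCCO2)n1C1CC1` at the reference level?

A: In the calculation the step carries a -58.8 kcal/mol reaction energy in electronic energy between the reactant and the product, each at its lowest located minimum at B3LYP-D3(BJ)/def2-SVP in the gas phase.

B: And B3LYP-D3(BJ)/def2-TZVP?

A: Next comes a -55.0 kcal/mol reaction energy in electronic energy between the reactant and the product, each at its lowest located minimum at B3LYP-D3(BJ)/def2-TZVP//B3LYP-D3(BJ)/def2-SVP in the gas phase.

B: What do the two single points with M06-2X/6-311+G(d,p) and M06-2X/6-31G(d) give?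

A: The first of them yields a -64.2 kcal/mol reaction energy in electronic energy between the reactant and the product, each at its lowest located minimum at M06-2X/6-311+G(d,p)//B3LYP-D3(BJ)/def2-SVP in the gas phase. The second yields a -66.6 kcal/mol reaction energy in electronic energy between the reactant and the product, each at its lowest located minimum at M06-2X/6-31G(d)//B3LYP-D3(BJ)/def2-SVP in the gas phase.

B: And the remaining pair, ωB97X-D/def2-SVP and ωB97X-D/def2-TZVP?

A: The first of these comes out with a -67.8 kcal/mol reaction energy in electronic energy between the reactant and the product, each at its lowest located minimum at ωB97X-D/def2-SVP//B3LYP-D3(BJ)/def2-SVP in the gas phase. The second comes out with a -63.6 kcal/mol reaction energy in electronic energy between the reactant and the product, each at its lowest located minimum at ωB97X-D/def2-TZVP//B3LYP-D3(BJ)/def2-SVP in the gas phase.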